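Begin with me at the reactant end of the path, before any bond has started to change. The whole change, written with its labels, is `[CH3:7][OH:1].C1COC([CH:2]=[O:3])O1>>[CH2:7]=[O:1].C1COC([CH2:2][OH:3])O1`. The step drawn here, read from left to right, is an uncatalysed transfer of two hydrogens from an alcohol to a carbonyl group.

What do you have on the left of the arrow? One molecule is methanol, `[CH3:7][OH:1]`. Its one carbon, C7, is bonded to the hydroxyl oxygen O1 and to three hydrogens, and one of those hydrogens will be called H7. The hydroxyl hydrogen on O1 is H1. The second molecule is an aldehyde, `[O:3]=[CH:2]C1OCCO1`. Its carbonyl carbon is C2, double-bonded to O3. And what sits on C2? One hydrogen and one ring carbon. The ring has five members, three carbons and two oxygens, and the carbon that carries the aldehyde group is bonded to both ring oxygens.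

Which bonds have to change? Read the labels across the arrow, one hydrogen at a time. H7 starts on C7 and ends on C2: H7-C7 breaks and H7-C2 forms. H1 starts on O1 and ends on O3: O1-H1 breaks and H1-O3 forms. That makes two bonds that form and two that break, and all four involve a travelling hydrogen. Two bonds between heavy atoms change their order as well. C7-O1 rises to a double bond, and C2-O3 drops to a single bond.

What stands on the right, then? C7 and O1 are now formaldehyde, `[CH2:7]=[O:1]`, and C7 keeps its two unnamed hydrogens. The aldehyde has become a primary alcohol, `[OH:3][CH2:2]C1OCCO1`. C2 now bears the former H7 beside its original hydrogen, and O3 bears the former H1 as a hydroxyl hydrogen. The ring appears unchanged on both sides of the arrow.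

Now compare the two carbons that exchange a hydrogen. Beside O1 and H7, C7 carries two hydrogens and nothing else. Beside O3, C2 carries one hydrogen and the ring carbon with its two oxygens.

Counted from the complex of the two partners, the energies are electronic, at B3LYP-D3(BJ)/def2-SVP in the gas phase; how far a bond has come is measured by the share made of its change in Wiberg bond order from end to end of the path. The barrier comes to 30.4 kcal/mol, the reaction energy to +3.6 kcal/mol. The saddle point in numbers: H7-C2 1.33 Å (bond order 0.47), H1-O3 1.20 Å (bond order 0.43), H7-C7 1.34 Å (bond order 0.46) and O1-H1 1.19 Å (bond order 0.44). On the mean the four forming and breaking bonds have come 50% of their way at the saddle point; the 93 steps of its class computed alike show a median of 51%, eight of ten between 48% and 53%: this step lies inside that span. These steps split at their median reaction energy, +5.8 kcal/mol: the less uphill half has its saddle points at a median of 50%, the other half at 52%: in this class the bonds have come less far at the saddle points of the less uphill steps; this step is of the less uphill half. Beside two other classes computed alike, from the most downhill on, each with its median reaction energy and the median of how far the bonds have come at its saddle points: 259 steps of the kind a 1,3-dipolar cycloaddition of an azomethine ylide to an alkene: -43.0 kcal/mol, 27%; 1,479 steps of the kind a 1,3-dipolar cycloaddition of a nitrile oxide to an alkene: -34.6 kcal/mol, 26%; this step's own class, 93 steps: +5.8 kcal/mol, 51%. Within 3 points of the median of this step's class: there lie eight of ten or more of its steps, and so much a next step of the class has to allow for; less far the less uphill that next step is. At the more reliable ωB97M-V/def2-TZVP the median reaction energy for the 1,3-dipolar cycloaddition of an azomethine ylide to an alkene would be about -52 kcal/mol in place of -43.0 kcal/mol. At ωB97M-V/def2-TZVP the median reaction energy for the 1,3-dipolar cycloaddition of a nitrile oxide to an alkene would be about -45 kcal/mol in place of -34.6 kcal/mol.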